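This case rests on two structures that differ at one position. The first reaction is `C[C:8](=[O:5])[N:4](c1cccc(F)c1)[SiH3:9]>>C/[C:8]([O:5][SiH3:9])=[N:4]\c1cccc(F)c1`, and the second is `CC(C)(C)[N:4]([C:8](C)=[O:5])[SiH3:9]>>CC(C)(C)/[N:4]=[C:8](\C)[O:5][SiH3:9]`. In each, N4 carries three groups: the silyl group through Si9, the acetyl carbon C8, and the group that varies, which is 3-fluorophenyl in one member and tert-butyl in the other. C8 bears a methyl group and a double bond to O5. Nothing else separates the two reactants. The varied group therefore stands directly on a reacting atom, and not merely next to one: N4 is the atom from which Si9 departs, and it is also one end of the bond to C8.

The drawings fix what has to happen. Si9-O5 forms and Si9-N4 breaks, so the silyl group passes from nitrogen to oxygen within one molecule. N4-C8 rises to a double bond and C8-O5 drops to a single bond.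

Three matters stay open. What does the exchange at N4 do to the barrier? What does it do at the transition state? And where does each reaction end?

For the energies that are to come, the level is ωB97M-V/def2-TZVP//B3LYP-D3(BJ)/def2-SVP in the gas phase and the energies are given in electronic energy, unless something else is named; a barrier is counted from the reactant at its lowest located minimum. In the calculation, from the 3-fluorophenyl member to the tert-butyl member the barrier in electronic energy above the reactant at its lowest located minimum at ωB97M-V/def2-TZVP//B3LYP-D3(BJ)/def2-SVP in the gas phase goes down by 4.7 kcal/mol, from 10.6 kcal/mol to 5.9 kcal/mol.

The discussion now turns to each transition state. Charges are IAO charges and bond orders are Wiberg bond orders in the IAO basis, at B3LYP-D3(BJ)/def2-SVP. The varied group stands on N4. The bond to examine next is Si9-N4, the one broken at that atom, and then Si9-O5, formed at the oxygen end. How far has each of these bonds come in the two members, what charge sits on Si9 and on O5, and how evenly do the bonds change? The two members are about the same in the mean share of their change in bond order that the two forming and breaking bonds have made, the charge on Si9, the charge on O5 and the synchronicity, all at the transition state. The position of the saddle point on the path is a separate question. The transition state is central in both members.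

That leaves N4 itself, the atom that bears the exchanged group. What charge does it carry at the saddle point? The charge on N4 at the transition state of the 3-fluorophenyl member, -0.34 e, is more positive than that at the transition state of the tert-butyl member, -0.37 e.

Each step ends at the structure drawn on the right of its reaction, with the silyl group on O5, a double bond between N4 and C8, and the varied group still on N4. How do the two ends stand in energy? On this point, the reaction energy in electronic energy between the separate, relaxed molecules of the two sides at ωB97M-V/def2-TZVP//B3LYP-D3(BJ)/def2-SVP in the gas phase for the 3-fluorophenyl member, 0.8 kcal/mol, is higher than that for the tert-butyl member, -1.3 kcal/mol.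

One comparison remains for the reader to place beside the opening one: the barrier in electronic energy above the reactant at its lowest located minimum at B3LYP-D3(BJ)/def2-SVP in the gas phase for the 3-fluorophenyl member, 12.2 kcal/mol, is higher than that for the tert-butyl member, 7.6 kcal/mol.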